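Start with the groups on the reacting atoms in `N[CH:5]([CH:7]=O)[CH:1](O)[OH:4]>>N/[CH:5]=[CH:1]\O.O=[CH:7][OH:4]`: two hydroxyl groups sit on C1, an amino group sits on its neighbour C5, and an aldehyde carbon, C7, stands on the far side of C5. A class here gathers steps in which the same bonds change; in this step a carbon-oxygen bond forms, a carbon-carbon bond breaks, a carbon-oxygen bond breaks and a carbon-carbon single bond becomes a double bond; its fellow members are steps that start from one molecule, from two public data sets, recomputed here. The sorting looks at the changing bonds and at which of them share an atom, at nothing beyond in the molecule; the members hold up to 10 non-hydrogen atoms. What is the reactant, then? You are looking at `N[CH:5]([CH:7]=O)[CH:1](O)[OH:4]`, one open chain of three carbons with a hydrogen on each of them, and O4 is one of the two hydroxyl oxygens on C1. Which atoms do you have to watch? Four of them: C1, C5, C7 and O4, which form a ring of four atoms at the saddle point. And where does O4 go? It leaves C1 and attaches to C7: the C7-O4 bond forms and the C1-O4 bond breaks. The C5-C7 bond breaks as well, which cuts the chain, so one molecule gives two. C1-C5 rises to a double bond. What is new in the products? You now have `N/[CH:5]=[CH:1]\O`, an enol in which the double bond joins C5, bearing the amino group, to C1, bearing the one hydroxyl group left to it. Beside it stands `O=[CH:7][OH:4]`, formic acid, where C7 bears O4 as its hydroxyl group. On geometries from B3LYP-D3(BJ)/def2-SVP throughout: electronic energies in the gas phase, with barriers from the minimum at the reactant end of the path. -2.8 kcal/mol: by so much this step's barrier moves from M06-2X/def2-TZVP, 55.3 kcal/mol, to ωB97M-V/def2-TZVP, 52.5 kcal/mol. Among the 343 steps of its class computed alike the median move is -2.2 kcal/mol; between -3.1 kcal/mol and -0.5 kcal/mol lie eight of ten: this step lies inside that span. Take the barrier at M06-2X/def2-TZVP of a next step computed alike and add the median of its class; the barrier at ωB97M-V/def2-TZVP should lie within 1.7 kcal/mol of that: of the steps counted, eight of ten or more bear that out. Taken as it is, this step's barrier at M06-2X/def2-TZVP misses the one at ωB97M-V/def2-TZVP by 2.8 kcal/mol; with the median added the sum reads 53.1 kcal/mol and misses by 0.6 kcal/mol: within the allowance. The 343 steps counted include this step.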